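`C[C:5]1=[CH:2]C[CH:4]=[CH:8]1.N#C[C:7]#[CH:3]>>C[C:5]1=[CH:8][C@H:4]2C[C@@H:2]1[CH:3]=[C:7]2C#N`

`Cl[C:5]1=[CH:2]C[CH:4]=[CH:8]1.N#C[C:7]#[CH:3]>>N#C[C:7]1=[CH:3][C@@H:2]2C[C@H:4]1[CH:8]=[C:5]2Cl`

One class holds both reactions shown: taken from left to right as drawn, either one is a Diels-Alder reaction with an alkyne as the dienophile.

The single change between the two structures is the group on C5: a methyl group in the methyl member, a chloro group in the chloro member. On the left-hand side of each reaction stand two molecules. One is a five-membered carbon ring with the double bonds C2-C5 and C8-C4, the single bond C5-C8 between them, and a methylene carbon linking C2 and C4. The other is an alkyne with the triple bond C3-C7, a hydrogen on C3 and a cyano group on C7. The right-hand side is one bicyclic molecule. It has two new bonds, C2-C3 and C4-C7, which close a ring of six carbons, C2, C3, C7, C4, C8 and C5, bridged by the methylene carbon. C2-C5 drops to a single bond, C8-C4 drops to a single bond, and C5-C8 rises to a double bond. C3-C7 is a double bond on the right-hand side. No pair of bonded atoms on the left-hand side is parted. On both sides the changed group sits on C5, an atom whose bonds to C2 and C8 change in order. C5 is in neither new bond; it stands next to C2, an end of C2-C3, and two bonds from C4, an end of C4-C7.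

One definition serves both members: right-hand side less left-hand side, taken between the separate, relaxed molecules of the two sides; the four numbers rest on the structures optimised at B3LYP-D3(BJ)/def2-SVP, on which the harmonic frequencies are computed at the same level; the reaction energies compared come from the single level B3LYP-D3(BJ)/def2-SVP, for the gas phase; which member has the lower, that is the more negative, reaction energy is said only for differences above 1.0 kcal/mol; the conditions behind a free energy are an ideal gas at 1 atm for each molecule, and 298.15 K; a product that is one molecule has less free motion than the two reactants had, and only the free energy counts that loss of entropy.

The methyl member's reaction energy in electronic energy amounts to -39.8 kcal/mol, the chloro member's to -38.5 kcal/mol, so that the methyl member lies 1.3 kcal/mol lower.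

The methyl member has a reaction energy of -22.9 kcal/mol in free energy, the chloro member one of -21.7 kcal/mol: the methyl member is lower in reaction energy by 1.2 kcal/mol.

On paper, the chloro member's reaction forwards and the methyl member's backwards add up to an exchange, whose energy is the chloro member's reaction energy less the methyl member's.

On going from electronic energy to free energy the reaction energy of the methyl member shifts by +16.9 kcal/mol, the one of the chloro member by +16.8 kcal/mol; with its sign, the difference is +1.3 kcal/mol before and +1.2 kcal/mol after the change, 0.1 kcal/mol apart.

For 112 counted pairs from 157 reactions of the class, one reaction energy shifts by 16.8 kcal/mol and a pair's difference by 0.4 kcal/mol (median sizes); in eight pairs out of ten the difference changes by 0.7 kcal/mol at most; for the 92 pairs that can be ranked in electronic energy, the ranking in free energy is the same in 90, reversed in none and too close to call in 2; this pair was itself counted for the class.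

For one more pair from the class, the difference in electronic energy is kept as the estimate in free energy, with 0.7 kcal/mol either way covering eight cases out of ten; in 90 of the 92 ranked pairs the lower member stays the same; for a single reaction energy the median shift is 16.8 kcal/mol: at least twice a difference's 0.4 kcal/mol; whether the harmonic treatment is right in itself, these counts do not say.

This pair's own difference changes by 0.1 kcal/mol between the two settings, within the rule's 0.7 kcal/mol; the methyl member stays the lower member, in electronic energy and in free energy.

How often such an estimate holds was counted on some computed cases of the class; for further cases it may hold less often.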